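Begin with the drawing and take nothing beyond it on trust: `Fc1cccc([N:1]=[N+:5]=[N-:2])c1.CO/[CH:3]=[CH:6]/C>>CO[C@H:3]1[N:2]=[N:5][N:1](c2cccc(F)c2)[C@@H:6]1C`. N1 carries an aryl ring with a fluorine meta to the nitrogen, N5 stands in the middle of the nitrogen chain with a formal positive charge, and N2 stands at the open end with a formal negative charge and no substituent. Across the carbon-carbon double bond, C3 bears the methoxy group and C6 the methyl group, and each also keeps one hydrogen. Partner A is `[N-:2]=[N+:5]=[N:1]c1cccc(F)c1`, which bears N1, N2 and N5, and partner B is `C/[CH:6]=[CH:3]/OC`, which bears C3 and C6. The step drawn here, read from left to right, is a 1,3-dipolar cycloaddition of an azide to an alkene.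

What has to change? N1-C6 forms and N2-C3 forms, so the aryl-bearing nitrogen ends up bound to the methyl-bearing carbon, and the open-ended nitrogen to the methoxy-bearing carbon. C6-C3 drops to a single bond, N1-N5 drops to a single bond, and the product is a ring of five atoms.

Does the step pause anywhere between the two sides? The path has a single stage. How do the two new bonds stand at the saddle point, given such different neighbours on C3 and C6? N1-C6 at the transition state, 2.16 Å, and N2-C3, 2.17 Å, are about the same. Beside them stand N1-C6 measuring 1.47 Å at the product end of the path and N2-C3 measuring 1.49 Å.

Lengths alone leave open how far the bonding has come, and that needs a second measure. By bond order is meant the Wiberg bond order in the IAO basis, by charge the IAO charge, at B3LYP-D3(BJ)/def2-SVP. N1-C6 stands at 33% of its change in bond order at the transition state, and N2-C3 stands at 36% of its change in bond order. On average the two forming bonds stand at 34% of their change in bond order; this is an early transition state. What of the bonds already present in the two partners? The transition state has a C6-C3 bond order of 1.45 at the transition state, with an N1-N5 bond order of 1.37 and an N2-N5 bond order of 2.06.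

Which partner gives electrons to the other? Partner B has given up 0.17 e of charge at the transition state, and partner A has taken up 0.17 e of charge at the transition state. Which pair of frontier orbitals stands closer? Here the gap from the HOMO of partner B to the LUMO of partner A at B3LYP-D3(BJ)/def2-SVP, 4.5 eV, is smaller than the gap from the HOMO of partner A to the LUMO of partner B at B3LYP-D3(BJ)/def2-SVP, 7.4 eV.

How high is the saddle point, then? Unless something else is named, barriers are counted from the separated molecules and given in electronic energy, in the gas phase, at ωB97M-V/def2-TZVP//B3LYP-D3(BJ)/def2-SVP. How much does that height depend on the method? In the calculation, on the geometries optimised at B3LYP-D3(BJ)/def2-SVP, the saddle point's and those of the minima on both sides, the barrier in electronic energy above the separated molecules in the gas phase comes to 15.6 kcal/mol at B3LYP-D3(BJ)/def2-SVP, 21.3 kcal/mol at B3LYP/6-31G(d), 18.8 kcal/mol at PBE0-D3(BJ)/def2-TZVP, 20.9 kcal/mol at ωB97X-D/6-311+G(d,p) and 22.3 kcal/mol at ωB97M-V/def2-TZVP. What does it cost to bend each partner into shape, and what comes back from their contact? The 24.2 kcal/mol of electronic energy to distort partner A, the 10.3 kcal/mol of electronic energy to distort partner B and the electronic interaction energy of -18.9 kcal/mol between them add up to the barrier of 15.6 kcal/mol in electronic energy above the separated molecules at B3LYP-D3(BJ)/def2-SVP in the gas phase.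

Where does the step end? It closes with a reaction energy that comes to -31.4 kcal/mol between the separate, relaxed molecules of the two sides, in electronic energy at ωB97M-V/def2-TZVP//B3LYP-D3(BJ)/def2-SVP in the gas phase.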